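I take up the forecaster's first thought on seeing the structures, and the drawing comes before anything else: `[c:7]1(ncnc(c1)N(CCC)n1ccc2c1cccc2)[Cl:5].c1[c:4]([O-:3])cccc1>>n1cn[c:7](cc1N(CCC)n1ccc2ccccc21)[O:3][c:4]1ccccc1.[Cl-:5]`

What happens here is an attack of an anionic nucleophile at a halogen-bearing aromatic carbon.

I read the changes off the drawing. O3 forms a new bond to C7. C7-Cl5 breaks. The phenoxide brings the formal negative charge, and chloride carries it on the product side.

Now the expectations, one at a time. The forecaster reasoned that both ring nitrogens could take up negative charge as the ring is attacked at C7. That should make C7 an activated carbon. The forecaster thought that the amino nitrogen on the ring would donate its lone pair into the ring. That should make the ring less electrophilic and raise the barrier somewhat. The forecaster assumed that the indole ring on that nitrogen, which it mistook for electron-poor although indole is π-electron-rich, would offset this only in part. It judged the phenoxide a stabilized anion, and it expected only a modest nucleophile from it. The forecaster pictured the reactants in the gas phase as bound by ion-dipole attraction. Charge would then have to gather at C7 from that stabilized arrangement. The forecaster concluded with one value for the barrier.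

Next, the two bonds. The forecaster expected the carbon-oxygen bond at the transition state to be substantially formed, and it expected that bond to be stretched beside an aryl ether. The forecaster expected the carbon-chlorine bond to lengthen, since the ring should hold the charge while chloride starts to depart.

I write that down and turn to the calculation.

The origin of both energies and geometries is OrbMol v2, a neural network potential. Values are gas-phase electronic energy, counted from the complex of both partners.

How high is the step? I commit to one number here: the calculation arrives at a 12.6 kcal/mol barrier. The blind forecast of 15.0 kcal/mol for the barrier lies 2.4 kcal/mol over the calculated value. Just one starting arrangement and conformer of the partners was followed.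

For the overall energy balance, I note a reaction energy of -25.9 kcal/mol from start to end of the path, with the products together as one complex.

Now the bonds at the transition state. GFN2-xTB provided charges and Wiberg bond orders. On the oxygen side I have C7-O3 with a bond order of 0.44 in the transition structure, beside C4-O3 with a bond order of 1.23. The computed structure shows C7-O3 of length 1.84 Å at the transition state. The forecast of 1.85 Å for C7-O3 is 0.01 Å longer than the calculated value. For comparison I put down C7-O3 measuring 1.36 Å at the product end of the path.

Now the chlorine side. I begin with a C7-Cl5 length of 1.73 Å in the path's first minimum. I set beside that C7-Cl5 with a bond order of 0.88 at the saddle and C7-Cl5 measuring 1.79 Å in the transition state. The guess of 2.08 Å for C7-Cl5 is 0.29 Å longer than the calculated value. The potential imitates ωB97M-V with def2-TZVPD. A correction fitted to DFT on related steps lowered the energy of the saddle point by three tenths of a kcal/mol.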